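The ethoxy member: `CCO[C:3]1=[CH:8][CH:2]=[CH:6][C:9](C)(C)[S:5]1>>CCO[C:3](/[CH:8]=[CH:2]\[CH:6]=[C:9](C)C)=[S:5]`. The 3,5-difluorophenyl member: `C[C:9]1(C)[CH:6]=[CH:2][CH:8]=[C:3](c2cc(F)cc(F)c2)[S:5]1>>C[C:9](C)=[CH:6]/[CH:2]=[CH:8]\[C:3](c1cc(F)cc(F)c1)=[S:5]`.

The two reactions drawn here belong to one class: read from left to right, each is a six-electron ring opening of a 2H-thiopyran, in which the bond from sulfur to the saturated ring carbon breaks, to an open-chain thiocarbonyl compound with a cis middle double bond.

The ring atoms and their labels are the same in both reactions. Each reactant is a six-membered ring of five carbon atoms and one sulfur atom. The ring runs from S5 through C3, C8, C2, C6 and C9 back to S5, with double bonds at C8-C3 and C6-C2. C9 is the saturated ring carbon and carries two methyl groups, and C8, C2 and C6 each carry one hydrogen. S5-C9 breaks, and it is the one bond that breaks in either reaction. No new bond joins atoms that were unbonded in the reactant. S5-C3 rises to a double bond. C8-C3 drops to a single bond. C2-C8 rises to a double bond. C6-C2 drops to a single bond. C9-C6 rises to a double bond.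

The one group that differs stands on C3. In the ethoxy member, C3 carries an ethoxy group attached through its oxygen atom. In the 3,5-difluorophenyl member, C3 carries a benzene ring attached through a ring carbon, with fluorine atoms on both positions meta to that carbon. C3 is bonded to S5, one end of the breaking bond, and C3 itself neither gains nor loses a neighbour. The products are open chains with the thiocarbonyl sulfur S5 at one end and C9, with its two methyl groups, at the other: a thionoester from the ethoxy member and a thioketone from the 3,5-difluorophenyl member.

The barriers are given in electronic energy, in the gas phase; either member's barrier starts from the reactant at its lowest located minimum; two barriers that lie 1.0 kcal/mol or less apart count as too close to call; the energies at both levels rest on the geometries optimised at B3LYP-D3(BJ)/def2-SVP. At M06-2X/def2-TZVP one finds a barrier of 24.4 kcal/mol for the ethoxy member and of 31.7 kcal/mol for the 3,5-difluorophenyl member; the ethoxy member's is the lower by 7.3 kcal/mol. For the ethoxy member the barrier at ωB97M-V/def2-TZVP is 25.4 kcal/mol, for the 3,5-difluorophenyl member it is 32.9 kcal/mol; the gap is 7.5 kcal/mol, and the lower barrier is the ethoxy member's. The barriers move by +1.0 kcal/mol for the ethoxy member and by +1.2 kcal/mol for the 3,5-difluorophenyl member between M06-2X/def2-TZVP and ωB97M-V/def2-TZVP; the gap, the 3,5-difluorophenyl member's barrier less the ethoxy member's, goes from +7.3 kcal/mol to +7.5 kcal/mol: a move of 0.2 kcal/mol. Among 263 counted pairs that 242 reactions of the class form, by size, the median move is 1.2 kcal/mol for a barrier and 0.2 kcal/mol for a gap, and eight gaps of ten move by 0.4 kcal/mol or less; the order that is called at M06-2X/def2-TZVP, in 154 pairs, stands at ωB97M-V/def2-TZVP in 148, is turned round in none and is too close to call in 6; this pair is among those counted. For a further pair of this class, the gap at M06-2X/def2-TZVP stands for the gap at ωB97M-V/def2-TZVP, give or take 0.4 kcal/mol in eight cases of ten; a barrier by itself moves by 1.2 kcal/mol in the median, at least twice as far as a gap (0.2 kcal/mol); how true either level is lies outside these numbers. With 0.2 kcal/mol, the move of this pair's gap lies within the allowance of 0.4 kcal/mol; and the order stands: the lower barrier is the ethoxy member's at M06-2X/def2-TZVP and at ωB97M-V/def2-TZVP.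

How often such an estimate holds was counted on some computed cases of the class; for further cases it may hold less often.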